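Which bonds have to be made and broken between the labelled atoms can be read straight from the drawn reaction: `C[N+:1](=[CH2:6])[N-:5]C(=O)C(F)(F)F.CO[C:2](C)=[CH2:8]>>CO[C@:2]1(C)[CH2:6][N:1](C)[N:5](C(=O)C(F)(F)F)[CH2:8]1`. As drawn, from left to right, this step is a 1,3-dipolar cycloaddition of an azomethine imine to an alkene.

The dipole is `C[N+:1](=[CH2:6])[N-:5]C(=O)C(F)(F)F`, a chain of three atoms: C6, N1 and N5. C6 is a methylene end, joined to N1 by a double bond. N1 carries a methyl group and the formal positive charge. N5 carries the formal negative charge and a trifluoroacetyl group, whose carbonyl carbon is bonded directly to N5. The alkene is `CO[C:2](C)=[CH2:8]`. Its C2 carries a methoxy group and a methyl group, and its C8 is a methylene end. The two new bonds join the ends of the chain to the two alkene carbons: C6-C2 forms, and N5-C8 forms. Two drawn double bonds are affected as well: C6-N1 drops to a single bond, and C2-C8 drops to a single bond. The product is `CO[C@:2]1(C)[CH2:6][N:1](C)[N:5](C(=O)C(F)(F)F)[CH2:8]1`, a neutral ring of five atoms with the formal charges on N1 and N5 gone. C2 now bears C6 and C8 beside its methoxy and methyl groups, and N5 bears C8 beside N1 and the trifluoroacetyl group.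

In this class two molecules meet at the saddle point; its barriers here are measured from the separated molecules, at B3LYP-D3(BJ)/def2-SVP, gas phase, on that level's own geometries and harmonic frequencies. The energy that vibrations keep at absolute zero, the zero-point energy, differs between starting point and saddle point: that difference is added to the electronic barrier. A correction of +1.1 kcal/mol leads from this step's barrier of 13.0 kcal/mol in electronic energy to 14.1 kcal/mol with zero-point energy. In the 101 steps counted for this class the median correction is +1.5 kcal/mol, four in five from +1.2 kcal/mol to +1.7 kcal/mol; this step's correction lies under that range. For a further step of the class: its electronic barrier plus 1.5 kcal/mol, margin 0.3 kcal/mol: enough in at least four of five counted steps. Checked on this step itself: 14.5 kcal/mol from the rule, 14.1 kcal/mol from the calculation, a distance of 0.4 kcal/mol, outside the margin. B3LYP-D3(BJ)/def2-SVP puts this step's electronic barrier too low: on the same geometries ωB97M-V/def2-TZVP gives 20.0 kcal/mol.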